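Methyl groups sit on both nitrogens of `CN=[C:1]=[N:4]C`, and C1 stands between those two nitrogens. The acid `[O:3]=[C:8]([OH:6])c1ccccn1` carries its carboxyl group on a ring of six atoms, next to the ring nitrogen. In that carboxyl group C8 bears the doubly bonded O3 and the oxygen O6, and O6 carries H6. As drawn, the reaction is `CN=[C:1]=[N:4]C.c1ccc([C:8](=[O:3])[OH:6])nc1>>C/N=[C:1](/[NH:4]C)[O:3][C:8](c1ccccn1)=[O:6]`.

The step drawn here, read from left to right, is an addition of a carboxylic acid to a carbodiimide over a ring of six, giving the O-acylisourea.

Two bonds form, N4-H6 and C1-O3, and one breaks, O6-H6. On paper O3-C8 drops to a single bond, C8-O6 rises to a double bond, and N4-C1 drops to a single bond.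

From the structures one would expect O3 to attack the electrophilic carbon C1 while H6 passes from O6 to N4. The forecaster reasoned that the proton transfer and the carbon-oxygen bond formation would share one transition state, with no second acid molecule or base to shuttle the proton. A path in one stage should come of that. The forecaster expected the O6-H6 cleavage to be the earlier event. It reasoned that C1-O3 would lag slightly, because O3 would have to come within bonding distance of C1 while H6 would already stand midway between O6 and N4. The forecaster concluded that the transition state would be central. The forecaster argued that passing the proton around one cyclic arrangement would carry a cost in energy.

Now to the calculation. Throughout, bond orders are Wiberg bond orders in the IAO basis. In what comes next, barriers are counted from the complex of the two partners; unless something else is named they are given in electronic energy, in the gas phase, at B3LYP-D3(BJ)/def2-SVP.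

Where does the transition state lie? The transition state comes at 31% of the stretch of the path in which the bonds change. The blind forecast that the transition state would be central holds: the three forming and breaking bonds have made 48% of their change in bond order at the transition state, on average: by that measure (under 40% early, over 60% late) it is central; where it lies on the way, in per cent of the stretch, is another measure.

How high is the climb? The calculation gives a barrier of 15.2 kcal/mol in electronic energy above the complex of the two partners at ωB97M-V/def2-TZVP//B3LYP-D3(BJ)/def2-SVP in the gas phase. The path itself has a barrier of 13.8 kcal/mol in electronic energy above the complex of the two partners at B3LYP-D3(BJ)/def2-SVP in the gas phase. The blind forecast of 20.0 kcal/mol for the barrier in electronic energy above the complex of the two partners at B3LYP-D3(BJ)/def2-SVP in the gas phase was 6.2 kcal/mol too high.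

Which changes first, O6-H6 or C1-O3? The blind forecast that O6-H6 would change before C1-O3 along the path holds: along the path O6-H6 changes before C1-O3. As for the two bonds of the proton, along the path O6-H6 and N4-H6 change together. O6-H6 reaches half of its change at 28% of the stretch of the path in which the bonds change; C1-O3 reaches half of its change at 50% of that stretch.

How many stages does the path have? The blind forecast that the path would run in one stage holds: the path runs in one stage.

With an eye on C1-O3, 50% into the stretch of the path in which the bonds change, the electronic energy at B3LYP-D3(BJ)/def2-SVP in the gas phase stands at 11.1 kcal/mol above the complex of the two partners; N4-H6 is 1.05 Å long (bond order 0.72), C1-O3 is 1.86 Å long (0.45), O6-H6 is 1.57 Å long (0.16).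

Turning to O6-H6 once more, 98% into that stretch the energy stands at -1.0 kcal/mol; N4-H6 is 1.02 Å long (bond order 0.81), C1-O3 is 1.46 Å long (0.85), O6-H6 is 1.72 Å long (0.08).

At 98% of that stretch the path is not yet at its end: the energy there lies 6.9 kcal/mol above the minimum at the product end of the path. The step comes out with a -7.9 kcal/mol reaction energy in electronic energy between the minima at the two ends of the path at B3LYP-D3(BJ)/def2-SVP in the gas phase.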